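Take the drawing and begin with the groups at the reacting atoms: `COC[CH2:5][CH2:4][S@:2](C)=[O:8]>>COC[CH:5]=[CH2:4].C[S:2][OH:8]`. As drawn, from left to right, this step is a sulfoxide syn elimination. What sits where on the left? The one molecule there, `COC[CH2:5][CH2:4][S@:2](C)=[O:8]`, is a sulfoxide: S2 carries a methyl group and O8, and its third link runs to the methylene carbon C4. Next to it, C5 is a methylene carbon as well, and it holds the named hydrogen H5 and a methoxymethyl group. And on the right? You count two molecules. One, `[CH2:4]=[CH:5]COC`, is an alkene with the methoxymethyl group on C5. The other, `C[S:2][OH:8]`, is a sulfenic acid, with the methyl group on S2 and the former H5 on O8. Which bonds are gone? C4-S2 breaks, and H5-C5 breaks. Which are new? H5-O8 forms, and C5-C4 rises to a double bond. The sulfur-oxygen bond is drawn double on the left and single on the right. You also see sulfur drawn as a stereocentre on the left, and the right side has none. Geometries, harmonic frequencies and energies are all computed at B3LYP-D3(BJ)/def2-SVP in the gas phase; the class is one in which one molecule becomes two; for both reaction energies the reactant side's energy is taken off the product side's: a difference between the separate, relaxed molecules of the two sides; 298.15 K, every species an ideal gas at 1 atm. A correction of -15.0 kcal/mol leads from this step's reaction energy of 14.0 kcal/mol in electronic energy to -1.0 kcal/mol in free energy. The entropy term alone comes to -12.6 kcal/mol: two molecules move and turn freely where one did, and what was vibration is now free motion; the remaining -2.4 kcal/mol of the correction comes from zero-point energy and thermal enthalpy. Across all classes, over 8,144 computed steps in which one molecule becomes two (none larger than 24 non-hydrogen atoms), around a median of -15.1 kcal/mol, four in five of the corrections lie from -17.1 kcal/mol to -13.3 kcal/mol; for a similar step of a class not counted here: take 15.1 kcal/mol off its electronic reaction energy; margin 2.0 kcal/mol. That margin comes from the steps counted, most of which lose a small molecule, and does not hold for every class: many steps that split a molecule take off about 18 kcal/mol. The 93 steps counted for this class have their median correction at -15.5 kcal/mol, and four in five of the corrections lie between -17.1 kcal/mol and -14.4 kcal/mol; this step lies inside that range. The finer rule puts the reaction energy in free energy of a further step of the class at its electronic reaction energy less 15.5 kcal/mol, margin 1.6 kcal/mol, as far as that range reaches from the median; the margins told here describe the correction's spread, not the reaction energy's accuracy. For this step the coarser estimate is -1.1 kcal/mol, the computed value -1.0 kcal/mol: 0.1 kcal/mol away, inside the coarser rule's margin of 2.0 kcal/mol. The class's rule on this step: 14.0 kcal/mol less 15.5 kcal/mol gives -1.5 kcal/mol, 0.5 kcal/mol from the computed -1.0 kcal/mol, inside the class's margin of 1.6 kcal/mol; of the two the rule by the count of molecules lands nearer. The def2-SVP basis is too small for the bonds of oxidised sulfur. This step's electronic reaction energy is better taken from ωB97M-V/def2-TZVP, which on the same geometries gives +21.0 kcal/mol. In free energy that makes +6.0 kcal/mol, which is uphill, not downhill.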